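How high is the barrier for this turn, and what does the molecule have to do to get over it? Time to look at the drawing: `c1c(cc(C(F)(F)F)cc1C(F)(F)F)Oc1cc(O)[c:8]([cH:2]c1)[NH:4][C:6](=[O:5])[c:1]1[c:3](F)cccc1Cl`. What happens here is a turn around the bond from carbon to nitrogen in an N-aryl amide. The moving part is C6-N4, and that is where I start reading. C6 carries O5 and joins N4, while N4 carries H4 and C8. The origin of both geometries and energies is OrbMol v2, which is a neural network potential. On the carbonyl side, C1 ties C6 to a benzene ring with a chlorine on one neighbouring carbon and a fluorine on C3, the other neighbour. On the nitrogen side, C8 belongs to another benzene ring, with a hydroxyl group on one neighbouring carbon and a hydrogen on C2. Across that ring from C8, an ether oxygen leads out to a further benzene ring carrying trifluoromethyl groups, well away from the moving part.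

The drawing leaves plenty open. Which group sits beside O5 at each end of the turn? Does C6-N4 stretch on the way up? Does N4 stay in one plane at the top, or does it fold? Do the rings hold still while the amide turns, or does each one spin about its own link?

Start with the torsions. C8 and H4 trade places: C8 is on the side of O5 in the form it leaves, H4 in the form it reaches. In the form it leaves the torsion O5-C6-N4-H4 is about 180°, at the saddle point 47°, in the form it reaches about 10°. The dihedral angle O5-C6-N4-C8 runs from about 5° through -79° at the saddle to about 175°. At the transition state both groups on N4 lean toward O5, one on each face of the carbonyl plane.

Now the atoms around the axis. C6-N4 moves from 1.36 Å through 1.44 Å in the transition state to 1.37 Å. The angle sum at N4 moves from 360° through about 335° at the saddle to 357°. C6-O5 is 1.21 Å in the form it leaves, 1.20 Å at the saddle point and 1.21 Å in the form it reaches.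

On to the rings. N4-C8 turns as well on the way: in the form it leaves the twist about N4-C8 (zero when flat) is about 10°, at the saddle point about 20°, in the form it reaches about 60°. The group joined through C6-C1 turns as well: the twist about C6-C1 (zero when flat) reads about 30° at the transition state, against about 80° in the form it leaves and about 75° in the form it reaches.

The potential approximates ωB97M-V in def2-TZVPD. Energies come last in these notes. Counting starts at the first minimum, with gas-phase electronic energy. The climb from the form it leaves comes to a barrier of 19.3 kcal/mol. The barrier belongs to one starting conformer. The second minimum sits 1.7 kcal/mol above the first. That end has a return barrier of 17.6 kcal/mol. Only one of the two paths over the top was followed.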